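The question asks how the two rival paths from `CC=C=O` and `CC(C)OCC=O` to a four-membered lactone compare at their transition states.

In the ketene `C[CH:9]=[C:7]=O`, C9 bears a methyl group and a hydrogen, and it is doubly bonded to C7. C7 bears no other group apart from the ketene oxygen, to which it is also doubly bonded. In the aldehyde `CC(C)OC[CH:1]=[O:2]`, C1 bears a hydrogen and the isopropoxymethyl arm, and it is doubly bonded to O2. The methylene group of that arm sits directly on C1, the ether oxygen sits on that methylene group, and the isopropyl group sits on the ether oxygen.

The change, written for the trans lactone, is `C[CH:9]=[C:7]=O.CC(C)OC[CH:1]=[O:2]>>CC(C)OC[C@H:1]1[C@H:9](C)[C:7](=O)[O:2]1`. Two bonds form, C9-C1 and C7-O2. C9-C7 drops to a single bond, and C1-O2 drops to a single bond. The ring that closes runs through C1, C9, C7 and O2, and the ketene oxygen stays on C7 as the carbonyl oxygen of the lactone. The two paths make and change the very same bonds, and they differ by name: one ends in the trans lactone `CC(C)OC[C@@H:1]1[O:2][C:7](=O)[C@H:9]1C`, the other in the cis lactone `CC(C)OC[C@@H:1]1[O:2][C:7](=O)[C@@H:9]1C`. The difference between these products lies in how the methyl group on C9 and the isopropoxymethyl arm on C1 stand to each other across the ring.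

From the structures the forecaster reasoned that the aldehyde would approach past the hydrogen on C9 and stay clear of the methyl group. It reasoned that the aldehyde would keep its isopropoxymethyl arm pointed away from the ketene. The closing of the ring should then bring the arm onto the same side of the ring as the methyl group. The trans transition state would need the arm swung toward the methyl group or an approach from the methyl side; either should cost energy. The forecaster expected that the cis lactone path would have the lower barrier.

Unless something else is named, an energy here is an electronic energy at ωB97M-V/def2-TZVP on geometries from B3LYP-D3(BJ)/def2-SVP in the gas phase, and a barrier is counted from the separated molecules. Concerning the two barriers, the blind forecast that the cis lactone path would have the lower barrier does not hold: the barrier in electronic energy above the separated molecules at ωB97M-V/def2-TZVP//B3LYP-D3(BJ)/def2-SVP in the gas phase on the trans lactone path, 21.7 kcal/mol, and that on the cis lactone path, 22.3 kcal/mol, are about the same.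

As for the gap between the paths, the barrier in electronic energy above the separated molecules at ωB97M-V/def2-TZVP//B3LYP-D3(BJ)/def2-SVP in the gas phase of the cis lactone path and that of the trans lactone path lie 0.6 kcal/mol apart, which counts as about the same. The trans lactone path and the cis lactone path lie too close to name a winner.

The next question is how far the reacting atoms have come at the two saddle points. Bond orders are Wiberg bond orders in the IAO basis, at B3LYP-D3(BJ)/def2-SVP. For the two forming bonds, the two paths are about the same in the mean share of their change in bond order that the two forming bonds have made, the share of its change in bond order that C9-C1 has made, the share of its change in bond order that C7-O2 has made and the synchronicity, all at the transition state. On the position along the way from the separate molecules to the ring, the transition state is early in both paths.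

From its saddle point each path continues to its own lactone, with the same four ring atoms on both sides of the fork. For the energy of the whole change, the reaction energy in electronic energy between the separate, relaxed molecules of the two sides at ωB97M-V/def2-TZVP//B3LYP-D3(BJ)/def2-SVP in the gas phase on the trans lactone path, -37.6 kcal/mol, and that on the cis lactone path, -36.7 kcal/mol, are about the same.

Finally, the pair of barriers can be set beside the pair from the geometry calculation itself: the barrier in electronic energy above the separated molecules at B3LYP-D3(BJ)/def2-SVP in the gas phase on the trans lactone path, 17.6 kcal/mol, and that on the cis lactone path, 18.1 kcal/mol, are about the same.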